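How much does the barrier of this step depend on the level of theory I use?

Let us begin with the drawing, `C[S@@:2](=[O:8])[S:9][CH2:4]c1ccccc1F>>C[S:2][OH:8].Fc1ccccc1[CH:4]=[S:9]`. On the left, S2 carries a methyl group, the doubly bonded oxygen O8 and the sulfur S9. S9 is joined to C4, and C4 carries H4, a second hydrogen and a benzene ring with a fluorine on the ring carbon next to the one bearing C4. On the right, the methyl group is still on S2 in `C[S:2][OH:8]`, and O8 now carries the former H4. The fluorinated ring is still on C4 in `Fc1ccccc1[CH:4]=[S:9]`, and S9 is now doubly bonded to C4.

Now read the bonds across the arrow. The H4-O8 bond forms, while H4-C4 and S9-S2 break. C4-S9 rises to a double bond, and S2-O8 drops to a single bond.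

The step drawn here, read from left to right, is a syn elimination of a thiosulfinate over five centres, giving a thiocarbonyl compound and a sulfenic acid.

At the saddle point the reacting atoms form a ring of five atoms. The saddle point and the minima on both sides were optimised at B3LYP-D3(BJ)/def2-SVP, and every other level in this answer is a single point on those geometries. So your question has two parts. What does each other level do to the barrier? And how high is the barrier at each of them?

The level is B3LYP-D3(BJ)/def2-SVP in the gas phase and the energies are given in electronic energy, unless something else is named; a barrier is counted from the reactant at its lowest located minimum.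

The first level to try keeps the functional name and swaps the basis set. Going from B3LYP-D3(BJ)/def2-SVP to B3LYP-D3(BJ)/6-31G(d)//B3LYP-D3(BJ)/def2-SVP, in electronic energy in the gas phase, raises the barrier, counted from the reactant at its lowest located minimum, by 4.2 kcal/mol. The second keeps that basis set and takes another functional name. Going from B3LYP-D3(BJ)/def2-SVP to M06-2X/6-31G(d)//B3LYP-D3(BJ)/def2-SVP, in electronic energy in the gas phase, raises the barrier, counted from the reactant at its lowest located minimum, by 5.2 kcal/mol. The third differs in both names. Going from B3LYP-D3(BJ)/def2-SVP to PBE0-D3(BJ)/def2-TZVP//B3LYP-D3(BJ)/def2-SVP, in electronic energy in the gas phase, raises the barrier, counted from the reactant at its lowest located minimum, by 7.9 kcal/mol.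

Now for the barriers themselves, beginning where the geometries were found and keeping the same order. This step has a barrier of 14.1 kcal/mol in electronic energy above the reactant at its lowest located minimum at B3LYP-D3(BJ)/def2-SVP in the gas phase. Next in line comes a barrier of 18.3 kcal/mol in electronic energy above the reactant at its lowest located minimum at B3LYP-D3(BJ)/6-31G(d)//B3LYP-D3(BJ)/def2-SVP in the gas phase. After that stands a barrier of 19.3 kcal/mol in electronic energy above the reactant at its lowest located minimum at M06-2X/6-31G(d)//B3LYP-D3(BJ)/def2-SVP in the gas phase. The series closes with a barrier of 22.0 kcal/mol in electronic energy above the reactant at its lowest located minimum at PBE0-D3(BJ)/def2-TZVP//B3LYP-D3(BJ)/def2-SVP in the gas phase.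

One question remains: how do the separate molecules on the two sides of the arrow stand against each other at these levels? In the same order, the calculation has a reaction energy of 12.4 kcal/mol in electronic energy between the separate, relaxed molecules of the two sides at B3LYP-D3(BJ)/def2-SVP in the gas phase. The next entry is a reaction energy of 13.9 kcal/mol in electronic energy between the separate, relaxed molecules of the two sides at B3LYP-D3(BJ)/6-31G(d)//B3LYP-D3(BJ)/def2-SVP in the gas phase. Then comes a reaction energy of 10.4 kcal/mol in electronic energy between the separate, relaxed molecules of the two sides at M06-2X/6-31G(d)//B3LYP-D3(BJ)/def2-SVP in the gas phase. The last entry is a reaction energy of 24.1 kcal/mol in electronic energy between the separate, relaxed molecules of the two sides at PBE0-D3(BJ)/def2-TZVP//B3LYP-D3(BJ)/def2-SVP in the gas phase.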